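Which bonds have to be made and broken when these two molecules react, `O=c1o[cH:8][cH:9][cH:1][cH:4]1.CC(=O)N(C)[CH:3]=[CH2:2]>>CC(=O)N(C)[C@@H:3]1[C@@H:8]2OC(=O)[C@@H:4]([CH:1]=[CH:9]2)[CH2:2]1`, and how high is the barrier?

As drawn, from left to right, this step is a Diels-Alder reaction of a 2-pyrone with an alkene.

Two bonds have to be made, C4-C2 and C8-C3, and none is broken as drawn. The pyrone is a six-membered ring of one oxygen, a carbonyl carbon and four further carbons, in the sequence C8, C9, C1, C4, and each of these four carries one hydrogen. C9-C8 and C4-C1 are drawn double. C8 bears the ring oxygen, and C4 bears the carbonyl carbon. The alkene is C2-C3: C2 is a methylene end, and C3 carries one hydrogen and an amide nitrogen, which also bears a methyl group and an acetyl group. As the new bonds close, C9-C8, C4-C1 and C2-C3 each drop to a single bond, and C1-C9 rises to a double bond. New in the product is a six-membered carbon ring through C3, C8, C9, C1, C4 and C2, bridged from C8 to C4 by the ester unit of the pyrone.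

Measured from the separated molecules, the two barriers share one level, B3LYP-D3(BJ)/def2-SVP in the gas phase, which also gave geometries and harmonic frequencies; in this class two molecules meet at the saddle point. The zero-point energy is the vibrational energy left at absolute zero; the saddle point's share less the starting point's is added to the electronic barrier. For this step the calculation gives 17.8 kcal/mol in electronic energy and 19.4 kcal/mol with zero-point energy: its correction is +1.6 kcal/mol. The class is counted over 180 steps: their median correction is +1.5 kcal/mol, and four in five of them fall between +1.3 kcal/mol and +1.7 kcal/mol; the step told here lies inside that range. For a further step of the class: its electronic barrier plus 1.5 kcal/mol, margin 0.2 kcal/mol: enough in at least four of five counted steps. The rule's answer for this step is 19.3 kcal/mol, the calculated barrier 19.4 kcal/mol; they part by 0.1 kcal/mol: inside the margin.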